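`C[B:2](C)[O:5][C:7](CC#N)=[CH2:4].[CH2:1]=[O:8]>>C[B:2](C)[O:8][CH2:1][CH2:4][C:7](CC#N)=[O:5]`

`C[B:2](C)[O:5][C:7](c1cccc(F)c1)=[CH2:4].[CH2:1]=[O:8]>>C[B:2](C)[O:8][CH2:1][CH2:4][C:7](c1cccc(F)c1)=[O:5]`

The two reactions shown share their class: either one, taken from left to right as drawn, is an aldol addition of a boron enolate to an aldehyde over a ring of six in which boron passes from the enolate's oxygen to the aldehyde's.

The single change between the two structures is the group on C7: the cyanomethyl member carries a cyanomethyl group there, the 3-fluorophenyl member a 3-fluorophenyl group. On the left-hand side of each reaction stand two molecules. One is formaldehyde, with C1 doubly bonded to O8. The other is the boron enolate, in which the methylene carbon C4 is doubly bonded to C7, C7 bears O5, and O5 bears B2 with its two methyl groups. On the right-hand side stands one open-chain molecule, a ketone in which the chain runs from B2 through O8, C1 and C4 to C7, with O5 on C7. In both members the right-hand side has two bonds that the left-hand side does not have: C4-C1 and B2-O8 are new. O5-B2 is lost. C7-O5 rises to a double bond, while C4-C7 and O8-C1 each drop to a single bond. On both sides the changed group is bound directly to C7, an atom whose bonds change. In the cyanomethyl member a methylene carbon is the atom on C7, and the cyano carbon lies two bonds from C7. In the 3-fluorophenyl member a carbon of the six-membered ring is the atom on C7, and the fluorine lies four bonds from C7.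

Two reaction energies within 1.0 kcal/mol of each other are too close to call; otherwise the more negative one is named as the lower; only the medium changes; the reaction energies stay electronic and at B3LYP-D3(BJ)/def2-SVP; the same structures, those optimised in the gas phase, are used in both media; for both members the reaction energy is taken between the separate, relaxed molecules of the two sides, right-hand side less left-hand side.

Taken in the gas phase, the reaction energy is -36.2 kcal/mol in the cyanomethyl member's case and -36.7 kcal/mol in the 3-fluorophenyl member's; the two differ by 0.5 kcal/mol: too close to call.

In a conductor-like polarizable continuum model of acetonitrile the cyanomethyl member shows a reaction energy of -34.5 kcal/mol, the 3-fluorophenyl member one of -36.0 kcal/mol; the difference comes to 1.5 kcal/mol, and the lower value belongs to the 3-fluorophenyl member.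

Subtracting the cyanomethyl member's reaction energy from the 3-fluorophenyl member's gives the energy of a formal exchange: the 3-fluorophenyl member's reaction forwards, the cyanomethyl member's backwards.

The shifts from the gas phase to the conductor-like model of acetonitrile are +1.7 kcal/mol (the cyanomethyl member) and +0.7 kcal/mol (the 3-fluorophenyl member); the difference reads -0.5 kcal/mol in the gas phase and -1.5 kcal/mol in the conductor-like model of acetonitrile and so changes by 1.0 kcal/mol.

For 43 counted pairs from 38 reactions of the class, the median shift of a reaction energy is 0.8 kcal/mol in size, the median change of a difference 0.5 kcal/mol; eight in ten differences change by 1.0 kcal/mol or less; a lower member can be named in the gas phase in 29 pairs: in the conductor-like model of acetonitrile the same member is lower in 27, the other in none, and the call is too close in 2; this pair was itself counted for the class.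

If a further pair from the class is to be judged, carry the difference in the gas phase over unchanged; eight times out of ten the difference in the conductor-like model of acetonitrile lies within 1.0 kcal/mol of that; in 27 of the 29 ranked pairs the lower member stays the same; one reaction energy alone shifts by 0.8 kcal/mol in the median, more than the 0.5 kcal/mol of a difference but short of double; agreement between the two settings is counted; the accuracy of the continuum model is a separate matter.

In this pair the difference changes by 1.0 kcal/mol, within the rule's 1.0 kcal/mol; in the gas phase no lower member can be named, while in the conductor-like model of acetonitrile the 3-fluorophenyl member lies lower.

How often such an estimate holds was counted on some computed cases of the class; for further cases it may hold less often.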